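`Clc1ccccc1[N+:1]([CH-:8][CH:4]=[CH2:2])=[CH2:9]`

I start with what hangs on the nitrogen. N1 carries three groups: an aromatic ring with a chlorine on the carbon next to the point of attachment, a bare methylene end, C9, held by a double bond, and C8, a carbon with one hydrogen. As drawn, N1 holds the formal positive charge and C8 the formal negative one. C8 bears a vinyl group, made of C4 and the terminal methylene end C2. So the two carbons that have to meet, C9 and C2, are both methylene ends with no substituent of their own, and the chlorinated ring stands on N1, the neighbour of C9.

The change as drawn is `Clc1ccccc1[N+:1]([CH-:8][CH:4]=[CH2:2])=[CH2:9]>>Clc1ccccc1[N:1]1[CH:8]=[CH:4][CH2:2][CH2:9]1`. As drawn, from left to right, this step is a 1,5-electrocyclisation of a C-vinyl azomethine ylide. One new bond is drawn: C9-C2 forms between those two ends. Along the chain, N1-C9 drops to a single bond, C4-C2 drops to a single bond, and C8-C4 rises to a double bond. The product as drawn carries no formal charge and holds a five-membered ring with the nitrogen in it, and the chlorinated ring stays on the nitrogen.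

What follows is electronic energy at B3LYP-D3(BJ)/def2-SVP in the gas phase wherever nothing else is named, with each barrier counted from the minimum at the reactant end of the path. The bond orders are of Wiberg's kind, in the IAO basis and the charges are IAO charges.

The bond to watch in the calculation is C9-C2: at 24% of the stretch of the path in which the bonds change the electronic energy at B3LYP-D3(BJ)/def2-SVP in the gas phase is 8.7 kcal/mol above the minimum at the reactant end of the path, with C9-C2 at 2.62 Å (bond order 0.33). Where does the transition state lie? The transition state lies at 35% of the stretch of the path in which the bonds change. How high is the barrier at that point? The calculation gives a 9.4 kcal/mol barrier in electronic energy above the minimum at the reactant end of the path at B3LYP-D3(BJ)/def2-SVP in the gas phase. Beside it stands an 8.7 kcal/mol barrier in electronic energy above the minimum at the reactant end of the path at ωB97M-V/def2-TZVP//B3LYP-D3(BJ)/def2-SVP in the gas phase. How far has the bond change come at that saddle point? Judged by how far the bond change has come at the transition state, 31% (under 40% early, over 60% late), the transition state is early; the per cent of the stretch says where it lies on the way, which is another measure. The path runs in one stage.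

Back to the two methylene ends, C9 and C2: at 49% of the stretch of the path in which the bonds change the electronic energy at B3LYP-D3(BJ)/def2-SVP in the gas phase is 7.7 kcal/mol above the minimum at the reactant end of the path, with C9-C2 at 2.35 Å (bond order 0.58). The point at 49% of that stretch is not the path's end: its energy stands 49.1 kcal/mol above the minimum at the product end of the path. The calculation arrives at a reaction energy in electronic energy between the minima at the two ends of the path at B3LYP-D3(BJ)/def2-SVP in the gas phase that comes to -41.4 kcal/mol.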